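`C[C:8](C)(C(=O)C(F)(F)F)[C:6](=O)[N:4]=[N+:9]=[N-:7]>>C[C:8](C)(C(=O)C(F)(F)F)[N:4]=[C:6]=O.[N:9]#[N:7]`

`C[C:8](C)(Cl)[C:6](=O)[N:4]=[N+:9]=[N-:7]>>C[C:8](C)(Cl)[N:4]=[C:6]=O.[N:9]#[N:7]`

One class holds both reactions shown: taken from left to right as drawn, either one is a Curtius rearrangement.

The single change between the two structures: C8 carries a trifluoroacetyl group in the trifluoroacetyl member and a chlorine atom in the chloro member. Left-hand side, both members: one molecule, an acyl azide. C6 is the carbonyl carbon, bonded to C8 and to N4, and N4, N9 and N7 make up the azide chain. Right-hand side, both members: two molecules. One is an isocyanate, in which N4 is bonded to C8 and to C6, and C6 keeps its oxygen at the end of the chain. The other is dinitrogen, made of N9 and N7. New on the right-hand side: the C8-N4 bond. Gone from the left-hand side: C8-C6 and N4-N9. C6-N4 rises to a double bond, and N9-N7 rises to a triple bond. Worth noting for later: the changed group stands directly on C8, one of the atoms whose bonds change, in both members and on both sides. On the left-hand side, C8 with this group is bonded to C6. On the right-hand side, C8 with this group is bonded to N4.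

The same structures, those optimised at B3LYP-D3(BJ)/def2-SVP, are used at both levels; two reaction energies within 1.0 kcal/mol of each other are too close to call; otherwise the more negative one is named as the lower; the four reaction energies are electronic energies, computed for the gas phase; either member's reaction energy is a difference between the separate, relaxed molecules of the two sides: right-hand side less left-hand side.

The trifluoroacetyl member's reaction energy at B3LYP-D3(BJ)/def2-SVP amounts to -44.2 kcal/mol, the chloro member's to -47.1 kcal/mol; the two differ by 2.9 kcal/mol, with the chloro member the lower.

The reaction energies at B3LYP-D3(BJ)/def2-TZVP are -49.7 kcal/mol (the trifluoroacetyl member) and -52.3 kcal/mol (the chloro member), so that the chloro member lies 2.6 kcal/mol lower.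

The difference, the chloro member's reaction energy less the trifluoroacetyl member's, is what a formal exchange would cost or give: the chloro member's reaction forwards together with the trifluoroacetyl member's backwards.

From B3LYP-D3(BJ)/def2-SVP to B3LYP-D3(BJ)/def2-TZVP, -5.5 kcal/mol is the shift of the trifluoroacetyl member's reaction energy and -5.2 kcal/mol that of the chloro member's; the difference between the two changes by 0.3 kcal/mol, from -2.9 kcal/mol to -2.6 kcal/mol.

The count for this class covers 297 pairs built from 203 reactions: by size, reaction energies shift by 4.9 kcal/mol in the median and differences change by 0.2 kcal/mol; eight in ten differences change by no more than 0.5 kcal/mol; a lower member can be named at B3LYP-D3(BJ)/def2-SVP in 148 pairs: at B3LYP-D3(BJ)/def2-TZVP the same member is lower in 136, the other in none, and the call is too close in 12; this pair was itself counted for the class.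

Looking ahead to the next pair of this class, the difference at B3LYP-D3(BJ)/def2-SVP serves as the estimate at B3LYP-D3(BJ)/def2-TZVP, to within 0.5 kcal/mol eight times out of ten; in 136 of the 148 ranked pairs the lower member stays the same; single reaction energies are shifted at least twice as much, 4.9 kcal/mol against 0.2 kcal/mol in the median; whether either level is right in itself, these counts do not say.

Held against that rule, this pair's difference changes by 0.3 kcal/mol, within the rule's 0.5 kcal/mol; and the chloro member keeps the lower reaction energy from B3LYP-D3(BJ)/def2-SVP to B3LYP-D3(BJ)/def2-TZVP.

How often such an estimate holds was counted on some computed cases of the class; for further cases it may hold less often.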